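`Cl[C:9]#[N+:7][O-:3].COB(OC)[C:2]#[CH:5]>>COB(OC)[c:2]1[o:3][n:7][c:9](Cl)[cH:5]1`

`C[C:9]#[N+:7][O-:3].COB(OC)[C:2]#[CH:5]>>COB(OC)[c:2]1[o:3][n:7][c:9](C)[cH:5]1`

Each of the two reactions drawn here, read from left to right, is a 1,3-dipolar cycloaddition of a nitrile oxide to an alkyne.

The single change between the two structures is the group on C9: a chlorine atom in the chloro member, a methyl group in the methyl member. The rest of the two drawings is identical. Each nitrile oxide is a chain C9-N7-O3, with a triple bond C9-N7, a formal positive charge on N7 and a formal negative charge on O3. The alkyne, common to both members, is dimethyl ethynylboronate: its triple bond C5-C2 has a hydrogen on C5 and, on C2, a boron atom bearing two methoxy groups. In both reactions two bonds form, C9-C5 and O3-C2, and none breaks as drawn. The triple bonds C9-N7 and C5-C2 become bonds of the new ring. C9 is one end of the new bond C9-C5, so the changed group sits directly on an atom that gains a bond. Each product is an isoxazole, a five-membered ring running through O3, N7, C9, C5 and C2 and closing back on O3, with no formal charges. The boron group stands on C2, next to O3; C5 keeps its hydrogen; C9, next to N7, holds chlorine in the chloro member and methyl in the methyl member.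

No structure is optimised anew for either level: the geometries are those of B3LYP-D3(BJ)/def2-SVP; all barriers here are electronic energies in the gas phase; the two barriers have the same kind of zero: the separated molecules; at 1.0 kcal/mol or less a gap counts as too close to call.

At M06-2X/def2-TZVP, the chloro member has a barrier of 9.9 kcal/mol and the methyl member one of 14.2 kcal/mol: the two lie 4.3 kcal/mol apart, and the chloro member has the lower barrier.

The chloro member comes to a barrier of 7.2 kcal/mol at ωB97M-V/def2-TZVP, the methyl member to one of 11.7 kcal/mol; between the two lies a gap of 4.5 kcal/mol, the chloro member being the lower.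

Going from M06-2X/def2-TZVP to ωB97M-V/def2-TZVP, the barrier of the chloro member moves by -2.7 kcal/mol, that of the methyl member by -2.5 kcal/mol; taken as the methyl member's barrier less the chloro member's, the gap is +4.3 kcal/mol at M06-2X/def2-TZVP and +4.5 kcal/mol at ωB97M-V/def2-TZVP, a move of 0.2 kcal/mol.

Among 245 counted pairs that 172 reactions of the class form, a gap moves by 0.2 kcal/mol in the median where a barrier moves by 3.1 kcal/mol (sizes alone), and by 0.5 kcal/mol or less in eight pairs of ten; 122 of the pairs have a gap that is called at M06-2X/def2-TZVP: at ωB97M-V/def2-TZVP the order is kept in 112 of these, turned round in none and too close to call in 10; the class's count takes in this pair too.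

When a further pair of the class is taken up, the gap at ωB97M-V/def2-TZVP is estimated as the gap at M06-2X/def2-TZVP, plus or minus 0.5 kcal/mol in eight cases of ten; a single barrier is another matter: its median move, 3.1 kcal/mol, is at least twice the gap's, 0.2 kcal/mol; none of these numbers says how accurate either level is.

With 0.2 kcal/mol, the move of this pair's gap lies within the allowance of 0.5 kcal/mol; the chloro member has the lower barrier at M06-2X/def2-TZVP and at ωB97M-V/def2-TZVP alike: the order holds.

How often such an estimate holds was counted on some computed cases of the class; for further cases it may hold less often.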